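The forecaster saw the drawn structures, the bonds that change, the level and the medium. It saw no number of the calculation. I start from the same place, with the reaction as drawn: `C=[CH:6][C@@H:8](O)[CH:2]=O>>C=[C:6]=[CH:8]O.O=[CH2:2]`.

I read it atom by atom. C6 carries H6 and a double bond to the terminal methylene carbon. C8 carries the hydroxyl group and links C6 to C2. C2 is the aldehyde carbon. H6 has to leave C6 and arrive on C2, so C6-H6 breaks and C2-H6 forms. C8-C2 breaks as well, and C8-C6 rises to a double bond. The fragments are `C=[C:6]=[CH:8]O` and `[CH2:2]=O`. The reacting atoms form a ring of four atoms at the transition state: H6, C6, C8 and C2.

The forecaster reasoned that this four-centre hydrogen migration would be orbitally awkward. It expected the hydrogen to slide across a short distance while the carbon-carbon bond lengthened. The forecaster thought the angles at all four atoms would be forced. It reasoned that this ring should set the barrier. The forecaster judged that the hydroxyl group and the methylene end would adjust the barrier only modestly. The forecaster concluded with a single figure for that barrier. It expected C6-H6 to be clearly stretched. It expected C8-C2 to be elongated beyond a normal single bond and still unsevered. The forecaster judged bond breaking and forming to be balanced, and it concluded that the saddle point should be central.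

That is all I carry over. I commit to the calculation now, energy to begin with. Unless something else is named, an energy here is an electronic energy at ωB97M-V/def2-TZVP on geometries from B3LYP-D3(BJ)/def2-SVP in the gas phase, and a barrier is counted from the minimum at the reactant end of the path.

How high is the climb? With the saddle point and the minima on both sides kept as optimised at B3LYP-D3(BJ)/def2-SVP, the barrier in electronic energy above the minimum at the reactant end of the path in the gas phase comes to 84.0 kcal/mol at B3LYP-D3(BJ)/def2-SVP, 89.8 kcal/mol at M06-2X/def2-TZVP and 92.0 kcal/mol at ωB97M-V/def2-TZVP. The blind forecast of 72.0 kcal/mol for the barrier in electronic energy above the minimum at the reactant end of the path at ωB97M-V/def2-TZVP//B3LYP-D3(BJ)/def2-SVP in the gas phase came out 20.0 kcal/mol too low. The step as a whole carries a reaction energy in electronic energy between the minima at the two ends of the path at ωB97M-V/def2-TZVP//B3LYP-D3(BJ)/def2-SVP in the gas phase that comes to 37.8 kcal/mol.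

I move on to the geometry, and I take the departing hydrogen now. The calculation has C6-H6 measuring 1.10 Å at the reactant end of the path and C6-H6 measuring 1.30 Å at the transition state. The forecast of 1.45 Å for C6-H6 came out 0.15 Å too long.

The hydrogen's new partner is my next stop. The optimised structure has C2-H6 measuring 1.38 Å, and the path ends with C2-H6 measuring 1.12 Å at the product end of the path. C6-H6 at the transition state, 1.30 Å, is shorter than C2-H6, 1.38 Å.

One length remains, the carbon-carbon bond that has to go. Here I find C8-C2 measuring 1.53 Å at the reactant end of the path and C8-C2 measuring 2.28 Å at the transition state. The forecast of 2.15 Å for C8-C2 came out 0.13 Å too short, which counts as a hit.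

Lengths alone leave me short of a measure of progress, so I switch to electronic measures. Charges are IAO charges and bond orders are Wiberg bond orders in the IAO basis, at B3LYP-D3(BJ)/def2-SVP. I check the migrating atom: H6 goes with a charge of 0.15 e on H6 at the reactant end of the path and a charge of 0.17 e on H6 at the transition state. Its destination, C2, goes with a charge of 0.25 e on C2 at the reactant end of the path and a charge of 0.17 e on C2 at the transition state.

Now the bonds themselves. For the hydrogen I read a C6-H6 bond order of 0.44 and a C2-H6 bond order of 0.36. For the carbon skeleton I read a C8-C2 bond order of 0.22 and a C8-C6 bond order of 1.26.

How far has each bond come? C2-H6 has made 39% of its change in bond order. Likewise, C6-H6 has made 53% of its change in bond order. For the carbon-carbon cleavage, C8-C2 has made 78% of its change in bond order. Bond breaking thus runs ahead of bond forming, whereas the forecaster had judged the two to be balanced. The three forming and breaking bonds have made 57% of their change in bond order on average.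

That leaves the look of the saddle point. The blind forecast that the transition state would be central holds: the saddle point is central.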